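Here is the step on the board, and we read it slowly: `CCC[C:1](=O)[O:4]/[C:5](C)=[CH:3]\[C:6](C(F)(F)F)=[O:9]>>CCC[C:1](=O)[O:9]/[C:6](C(F)(F)F)=[CH:3]\[C:5](C)=[O:4]`. The butanoyl group sits on O4 through its carbonyl carbon C1. O4 is bonded to C5, and C5 carries a methyl group. C5 is double-bonded to C3, and C3 is joined to C6. C6 carries the trifluoromethyl group and the carbonyl oxygen O9. On the right of the arrow we find C1 on O9, and O4 is now the carbonyl oxygen on C5. So O9-C1 forms and O4-C1 breaks. In the drawing, C5-O4 rises to a double bond and O9-C6 drops to a single bond. C6-C3 rises to a double bond and C3-C5 drops to a single bond.

As drawn, from left to right, this step is a 1,5-shift of an acyl group between the two oxygens of an enol ester of a 1,3-dicarbonyl compound.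

What would one expect from these structures alone? The forecaster reasoned that the trifluoromethyl group would make O9 a poor nucleophile. It argued that C1 would be only a moderate electrophile, and that both effects would raise the barrier. The forecaster reasoned that the two sides should be close in stability, so the transition state should sit near the middle of the path. The forecaster expected addition at the carbonyl carbon to lead, so O9-C1 should run ahead of O4-C1. It reasoned that the tetrahedral arrangement at C1 would be a saddle and no well, so the path should run in a single stage.

Now we walk along the path. What follows is electronic energy at B3LYP-D3(BJ)/def2-SVP in the gas phase wherever nothing else is named, with each barrier counted from the minimum at the reactant end of the path. By bond order is meant the Wiberg bond order in the IAO basis, by charge the IAO charge.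

We keep our eyes on the two bonds at C1, O9-C1 and O4-C1. 1% into the stretch of the path in which the bonds change, the electronic energy at B3LYP-D3(BJ)/def2-SVP in the gas phase stands at 2.1 kcal/mol above the minimum at the reactant end of the path; O9-C1 is 2.41 Å long (bond order 0.05), O4-C1 is 1.42 Å long (0.89).

Where does the transition state lie? The transition state comes at 54% of the stretch of the path in which the bonds change. The blind forecast that the transition state would be central holds: judged by how far the bond changes have come, the transition state is central.

Do O9-C1 and O4-C1 change together or one after the other? O9-C1 is half changed at 57% of the stretch of the path in which the bonds change, and O4-C1 is half changed at 51% of that stretch. The blind forecast that O9-C1 would change before O4-C1 along the path has the numbers leaning against it: they put O4-C1 ahead, though not by enough on every measure for a firm call.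

Next, the shape of the path: the forecast that the path would run in one stage holds: the path runs in one stage.

How high is the saddle? The climb comes out as a barrier of 12.1 kcal/mol in electronic energy above the minimum at the reactant end of the path at B3LYP-D3(BJ)/def2-SVP in the gas phase. Beside it stands a barrier of 14.5 kcal/mol in electronic energy above the minimum at the reactant end of the path at ωB97M-V/def2-TZVP//B3LYP-D3(BJ)/def2-SVP in the gas phase. The blind forecast of 27.0 kcal/mol for the barrier in electronic energy above the minimum at the reactant end of the path at B3LYP-D3(BJ)/def2-SVP in the gas phase was 14.9 kcal/mol too high.

Let us go on to the far side of the saddle and read O9-C1 and O4-C1 once more. 76% into the stretch of the path in which the bonds change, the electronic energy at B3LYP-D3(BJ)/def2-SVP in the gas phase stands at 6.4 kcal/mol above the minimum at the reactant end of the path; O9-C1 is 1.51 Å long (bond order 0.76), O4-C1 is 2.12 Å long (0.14).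

The point at 76% of that stretch is not the path's end: its energy stands 7.2 kcal/mol above the minimum at the product end of the path. The calculation gives a reaction energy of -0.8 kcal/mol in electronic energy between the minima at the two ends of the path at B3LYP-D3(BJ)/def2-SVP in the gas phase.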